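Which bonds have to be made and broken in `CC[C:2](=[O:5])[CH-:7][N+:9]#[C:1]c1ccccc1Cl>>CC[c:2]1[o:5][c:1](-c2ccccc2Cl)[n:9][cH:7]1`? One bond forms, C1-O5, and the drawing breaks none. The chain runs from O5 through C2, C7 and N9 to C1, and the new bond joins its two ends.

What else has to change along that chain? C7-C2 rises to a double bond, and C2-O5 drops to a single bond. C1-N9, drawn triple in the reactant, is a ring bond in the product. The negative formal charge on C7 and the positive one on N9 are both gone on the right. The ethyl group stays on C2, and the chlorinated phenyl ring stays on C1. The product holds a five-membered ring with one oxygen and one nitrogen in it.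

The step drawn here, read from left to right, is a ring closure of a C-acyl nitrile ylide to an oxazole.

How high is the saddle point on the way to that ring? The level is ωB97M-V/def2-TZVP//B3LYP-D3(BJ)/def2-SVP in the gas phase, the energies are given in electronic energy and a barrier is counted from the reactant at its lowest located minimum, unless something else is named. The closure of C1-O5 meets a barrier that comes to 0.6 kcal/mol above the reactant at its lowest located minimum, in electronic energy at ωB97M-V/def2-TZVP//B3LYP-D3(BJ)/def2-SVP in the gas phase.

With the geometries held, what do other levels make of that barrier? The barrier in electronic energy above the reactant at its lowest located minimum in the gas phase, always with the saddle point and the minima on both sides as optimised at B3LYP-D3(BJ)/def2-SVP, comes to 1.3 kcal/mol at B3LYP-D3(BJ)/def2-SVP, 0.4 kcal/mol at B3LYP-D3(BJ)/6-31G(d), 2.1 kcal/mol at M06-2X/6-311+G(d,p) and 0.6 kcal/mol at ωB97M-V/def2-TZVP.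

How far does each move reach, counted against the level of the geometries? Take the level that keeps the functional of the optimisation. In electronic energy in the gas phase, the change from B3LYP-D3(BJ)/def2-SVP to B3LYP-D3(BJ)/6-31G(d)//B3LYP-D3(BJ)/def2-SVP moves the barrier, counted from the reactant at its lowest located minimum, by 0.9 kcal/mol: the two values count as about the same. Now take a different functional. In electronic energy in the gas phase, the change from B3LYP-D3(BJ)/def2-SVP to M06-2X/6-311+G(d,p)//B3LYP-D3(BJ)/def2-SVP moves the barrier, counted from the reactant at its lowest located minimum, by 0.8 kcal/mol: the two values count as about the same.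

Where does the step lead, once the ring has closed? The closure ends with a reaction energy that comes to -44.9 kcal/mol between the minima at the two ends of the path, in electronic energy at ωB97M-V/def2-TZVP//B3LYP-D3(BJ)/def2-SVP in the gas phase. The step also carries a reaction energy that comes to -36.4 kcal/mol between the minima at the two ends of the path, in electronic energy at B3LYP-D3(BJ)/def2-SVP in the gas phase.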